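The bonds that have to be made and broken can all be read from the reaction as drawn: `[CH:1]#[N+:8][NH-:4].C[C@@H](C(F)(F)F)[CH:5]=[O:2]>>C[C@@H](C(F)(F)F)[C@@H:5]1[NH:4][N:8]=[CH:1][O:2]1`. As drawn, from left to right, this step is a 1,3-dipolar cycloaddition of a nitrile imine to a carbonyl group. Two bonds have to be made, C1-O2 and N4-C5, and each joins an atom of one molecule to an atom of the other. Outright loss of a bond is absent from the drawing, which shows changes of order alone.

The smaller molecule, `[CH:1]#[N+:8][NH-:4]`, is a chain of three heavy atoms. C1 stands at one end, bears one hydrogen and is joined to N8 by a triple bond. N8 has the formal positive charge and bears no hydrogen; it is joined by a single bond to N4, which has the formal negative charge and bears one hydrogen. The other molecule, `C[C@H]([CH:5]=[O:2])C(F)(F)F`, is an aldehyde: C5 bears one hydrogen, is double-bonded to O2, and is joined to a carbon that carries a methyl group, a trifluoromethyl group and a hydrogen. That carbon is a stereocentre, drawn with the same configuration on both sides of the arrow.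

The two ends of the chain meet the two atoms of the carbonyl group, C1 at O2 and N4 at C5. C1-N8 drops to a double bond, and O2-C5 drops to a single bond. At the saddle point the reacting atoms form a ring of five atoms. The product, `C[C@H]([C@@H:5]1[NH:4][N:8]=[CH:1][O:2]1)C(F)(F)F`, is neutral as drawn and holds a new five-membered ring of O2, C1, N8, N4 and C5, in which C5 is a new stereocentre.

Both barriers are electronic energies in the gas phase, counted from the separated molecules, on geometries from B3LYP-D3(BJ)/def2-SVP. 6.6 kcal/mol at M06-2X/def2-TZVP, 5.1 kcal/mol at ωB97M-V/def2-TZVP: this step's barrier moves by -1.5 kcal/mol between the two. Over 39 steps of the class, computed alike, that change has a median of -2.0 kcal/mol; its middle eight tenths run from -3.3 kcal/mol to -1.5 kcal/mol: this step lies at the upper edge of that span. For a next step of this class computed alike: add the class's median to the barrier at M06-2X/def2-TZVP and allow for 1.3 kcal/mol: in eight of ten or more of these steps the sum lay that near the barrier at ωB97M-V/def2-TZVP. For this step too the sum came within the allowance: 4.6 kcal/mol, 0.5 kcal/mol from its barrier at ωB97M-V/def2-TZVP; taken as it is, the barrier at M06-2X/def2-TZVP misses that at ωB97M-V/def2-TZVP by 1.5 kcal/mol; this step is itself among the 39 steps counted.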